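`CS[C:7](=[S:6])[O:4][CH2:2][CH2:5]c1ccc(C(C)=O)cc1`

An aryl ring with an acetyl group in the para position sits on C5, and a methylsulfanyl group sits on C7, in the step drawn as `CS[C:7](=[S:6])[O:4][CH2:2][CH2:5]c1ccc(C(C)=O)cc1>>CS[C:7]([SH:6])=[O:4].CC(=O)c1ccc([CH:5]=[CH2:2])cc1`. As drawn, from left to right, this step is a Chugaev elimination. The reactant is a dithiocarbonate ester. Its carbon C7 carries the thiocarbonyl sulfur S6, the methylsulfanyl group and the singly bonded oxygen O4. O4 links C7 to the methylene carbon C2, and C2 is joined to the benzylic carbon C5. C5 carries two hydrogens, of which H5 is the one that moves, and C2 carries two hydrogens and no further substituent. The chain of bonds from S6 to H5 runs through C7, O4, C2 and C5, and at the saddle point these reacting atoms form a ring of six atoms. Two bonds break: H5-C5, which takes H5 off the benzylic carbon, and C2-O4, which parts the two-carbon chain from the oxygen. One bond forms, H5-S6. C5-C2 rises to a double bond, giving the vinyl group of the alkene `[CH2:2]=[CH:5]c1ccc(C(C)=O)cc1`, in which C5 bears the aryl ring and C2 is a methylene end. O4-C7 rises to a double bond and C7-S6 drops to a single bond, giving `CS[C:7](=[O:4])[SH:6]`, where C7 bears a carbonyl oxygen and S6 bears the former H5. Geometries from B3LYP-D3(BJ)/def2-SVP; on them electronic energies in the gas phase, barriers from the reactant at its lowest located minimum. The barrier of this step: 45.0 kcal/mol at M06-2X/def2-TZVP; 43.4 kcal/mol at ωB97M-V/def2-TZVP; the move, -1.6 kcal/mol. That move has a median of -1.6 kcal/mol in its class (105 steps computed alike) and runs from -2.0 kcal/mol to -1.1 kcal/mol in eight of ten: this step lies inside that span. A next step of this class computed alike: its barrier at M06-2X/def2-TZVP plus the class's median, give or take 0.5 kcal/mol, is what to expect at ωB97M-V/def2-TZVP: it held in eight of ten or more of these steps. This step's own barriers, 45.0 kcal/mol at M06-2X/def2-TZVP and 43.4 kcal/mol at ωB97M-V/def2-TZVP, differ by 1.6 kcal/mol; once the median is added the distance is 0.0 kcal/mol (the sum: 43.4 kcal/mol): within the allowance. The 105 steps counted do not include this step.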